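The answer starts from the drawing of the two partners, a thiophene aldehyde and an iridium hydride complex: `Fc1ccc(-c2ccsc2[CH:4]=[O:7])c(Cl)c1.[IrH+:3]<-1<-2<-3<-4<-5(<-[c]6(C)[c-]4([c]3(C)[c]1(C)[c]26C)C)[N:1](S(C)(=O)=O)CC[NH2:5]5>>Fc1ccc(-c2ccsc2[CH2:4][OH:7])c(Cl)c1.[Ir+:3]<-1<-2<-3<-45([NH:5]CC[N:1]5S(=O)(=O)C)<-[c]5([c-]1(C)[c]4(C)[c]2([c]35C)C)C`. Begin at the fluorine on the benzene ring, which also bears chlorine. That ring is bonded to the thiophene, and the thiophene carbon next to sulfur carries C4, which is double-bonded to O7. In the second molecule, begin at H5 on N5, follow the two-carbon chain to N1, which bears a sulfonyl group, and arrive at Ir3, which is bonded to N5, N1 and H3. Arrows mark ligand atoms that lend electrons to the metal, and neighbouring carbons with arrows are held side-on as one unit. At the start Ir3 holds pentamethylcyclopentadienyl and a mesylated ethylenediamine. The charges drawn on the metal and on its ring cancel, and the complex is neutral. The two drawn molecules form a single complex at the start and at the end. The step is the reduction of a carbonyl group by an iridium hydride and the amine bound beside it. On to the method. Behind both geometries and energies stands OrbMol v2, which is a neural network potential. In the drawing C4-H3 and O7-H5 form, and Ir3-H3 and N5-H5 break.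

The forecaster had the drawing, the kind of step, the method and a note on the starting form, and no number. The forecaster took the metal for a saturated, neutral hydride whose electron-releasing ring ligand made H3 quite hydridic, while the mesyl group drew density from N1 and left the proton on N5 fairly acidic. That push and pull suited a concerted outer-sphere transfer through a cyclic arrangement, and O7 was pictured as already hydrogen-bonded to H5 in the first minimum, which promised a small barrier from a pre-organised complex. The forecaster judged C4 unhindered and activated by the chlorofluoroaryl group on the thiophene, with thiophene donation tempering this and the ortho aryl twist adding little strain. Hydride movement was judged to lead and the proton to lag, at a somewhat early to central saddle point, with H3 still far from C4 and only a little stretched from Ir3. Aldehyde reduction, nitrogen-to-metal donation in the amido product and the alcohol hydrogen bonding to N5 were weighed against the lost iridium-hydrogen bond, and the forecaster settled on a slightly exothermic result.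

What did the calculation find? OrbMol v2 approximates ωB97M-V/def2-TZVPD; a small network taught at this level on similar steps corrected its electronic energies. Zero-point energy is left out of the electronic energies, and a hydrogen moves in this step. Barriers are counted from the first minimum, in gas-phase electronic energy. This step has a barrier of 16.8 kcal/mol. The barrier counts from one arrangement and conformer of the partners, and a lower one may exist. For the barrier the guess came to 8.0 kcal/mol, 8.8 kcal/mol too low. The second minimum sits 2.1 kcal/mol above the first. That leaves a barrier of 14.7 kcal/mol for the way back. The guess of -3.0 kcal/mol for end minus start turned out 5.1 kcal/mol too low.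

What does the top of the barrier look like? At the transition state the hydride lies nearer to carbon than to the metal but still bridges both, and the proton is on the move. Ir3-H3 goes from 1.60 Å in the starting form to 1.91 Å at the top of the barrier, and the guess for Ir3-H3 at the transition state, 1.71 Å, lay 0.20 Å too short. At the top of the barrier C4-H3 is 1.24 Å, in the final form 1.10 Å, and the guess of 1.60 Å for C4-H3 in the transition state was 0.36 Å too long. In the starting form N5-H5 is 1.02 Å, at the top of the barrier 1.10 Å. No length is given for O7-H5 at the saddle point, where the method is less sure. O7-H5 is 0.99 Å in the final form. O7-C4 is 1.22 Å in the starting form, 1.31 Å at the top of the barrier and 1.40 Å in the final form. Ir3-N5 goes from 2.15 Å in the starting form to 2.11 Å at the top of the barrier and to 2.00 Å in the final form. Ir3-N1 measures 2.07 Å at the top of the barrier, against 2.11 Å in the starting form and 2.00 Å in the final form. The angle Ir3-H3-C4 measures 150° at the top of the barrier, and at the top of the barrier the angle N5-H5-O7 comes to 165°. In the arrangement computed, the aromatic ring on C4 points away from the ring ligand of Ir3.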